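`O=c1o[cH:3][cH:8][cH:5][cH:1]1.COC[CH:4]=[CH2:7]`

C1-C7 and C3-C4 are the bonds to make, and no bond has to break outright: `O=c1o[cH:3][cH:8][cH:5][cH:1]1.COC[CH:4]=[CH2:7]>>COC[C@H:4]1[C@H:3]2OC(=O)[C@H:1]([CH:5]=[CH:8]2)[CH2:7]1`. The step drawn here, read from left to right, is a Diels-Alder reaction of a 2-pyrone with an alkene. The left side holds two molecules. The pyrone is a ring of five carbons and one oxygen, with a carbonyl group on a carbon beside that oxygen. C3 is the ring carbon bonded to the ring oxygen, and C1 is the ring carbon bonded to the carbonyl carbon. C1 is drawn double-bonded to C5 and C3 double-bonded to C8, with a single bond between C5 and C8. The other molecule is an alkene: C7 is a methylene end, double-bonded to C4, and C4 carries one hydrogen and a methoxymethyl group. The right side is one molecule, a bridged lactone. C1 and C3 are its bridgeheads, linked by a bridge of C5 and C8, a bridge of C7 and C4, and a bridge of the ring oxygen and the carbonyl carbon. C1-C5 drops to a single bond, and so does C8-C3. C5-C8 rises to a double bond. C7-C4 drops to a single bond. C1, C3 and C4 are drawn as stereocentres, each with one hydrogen. All energies are electronic energies in the gas phase; the geometries come from B3LYP-D3(BJ)/def2-SVP and stay the same at both levels; a reaction energy is the difference between the separate, relaxed molecules of the two sides. This step's reaction energy is -29.8 kcal/mol at M06-2X/def2-TZVP and -33.2 kcal/mol at ωB97M-V/def2-TZVP; the shift is -3.4 kcal/mol. Over 317 counted steps of this class, the shift has its median at -4.1 kcal/mol; -4.7 kcal/mol to -3.5 kcal/mol holds eight of ten; this step is among those counted and lies over that span. With a further step of this class in hand, take 4.1 kcal/mol off the value at M06-2X/def2-TZVP, and the result estimates that step's reaction energy at ωB97M-V/def2-TZVP, give or take 0.6 kcal/mol (how far that span reaches from its median); that margin is on the change of level alone. Applied to this step, the rule turns -29.8 kcal/mol into -33.9 kcal/mol (less 4.1 kcal/mol); the calculation at ωB97M-V/def2-TZVP has -33.2 kcal/mol, a gap of 0.7 kcal/mol, outside the margin.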